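`C[C:13]1=[CH:5][CH:11]=[C:9](C2OCCO2)[CH2:12][CH2:6]1.Cl[C:10]#[CH:3]`

Two groups flank the reacting ring carbons in the drawing, a methyl group on C13 next to C6 and a dioxolane ring on C9 next to C12, and a chlorine sits on the alkyne carbon C10: `C[C:13]1=[CH:5][CH:11]=[C:9](C2OCCO2)[CH2:12][CH2:6]1.Cl[C:10]#[CH:3]>>C[c:13]1[cH:5][cH:11][c:9](C2OCCO2)[cH:12][cH:6]1.Cl[CH:10]=[CH2:3]`. The step drawn here, read from left to right, is a transfer of two hydrogens from a cyclohexadiene to an alkyne, drawn as one step. The cyclohexadiene `C[C:13]1=[CH:5][CH:11]=[C:9](C2OCCO2)[CH2:12][CH2:6]1` is a six-membered carbon ring with two double bonds joined by one single bond, and with two methylene groups side by side. C13-C5 and C11-C9 are its double bonds, C5-C11 is the single bond between them, and C12 and C6 are the methylene carbons, bonded to each other. The alkyne `[CH:3]#[C:10]Cl` has C3 and C10 joined by a triple bond, and C3 bears one hydrogen. Two molecules stand on the product side. One is `C[c:13]1[cH:5][cH:11][c:9](C2OCCO2)[cH:12][cH:6]1`, a benzene ring with the methyl group and the dioxolane ring para to each other on C13 and C9. The other is vinyl chloride, `[CH2:3]=[CH:10]Cl`. H6 passes from C6 to C10: C6-H6 breaks and H6-C10 forms. H12 passes from C12 to C3: H12-C12 breaks and H12-C3 forms. C12 and C6 each hold one hydrogen on the product side, C10 bears chlorine and the former H6, and C3 is a methylene end that includes H12. In the ring, C12-C6, C12-C9, C6-C13 and C5-C11 gain double-bond character, while C13-C5 and C11-C9, drawn double on the left, are bonds of the benzene ring on the right. C3-C10, triple on the left, is the double bond of vinyl chloride. The geometries come from B3LYP-D3(BJ)/def2-SVP and stay the same at both levels; a reaction energy is the difference between the separate, relaxed molecules of the two sides; electronic energies in the gas phase are used throughout. From M06-2X/def2-TZVP to ωB97M-V/def2-TZVP this step's reaction energy goes from -53.6 kcal/mol to -54.4 kcal/mol: a shift of -0.8 kcal/mol. In this class, with 46 steps counted, the same change of level shifts the reaction energy by -0.8 kcal/mol in the median, by -1.2 kcal/mol to -0.2 kcal/mol in eight of ten; this step is among those counted and lies inside that span. Given a further step of the class, take 0.8 kcal/mol off the value at M06-2X/def2-TZVP, and the result estimates that step's reaction energy at ωB97M-V/def2-TZVP, give or take 0.6 kcal/mol, as far as that span reaches from the median; that margin is on the change of level alone; a margin of more than half the median (0.6 kcal/mol on 0.8 kcal/mol) leaves the sign of the shift settled in eight cases of ten and its size open between -1.2 kcal/mol and -0.2 kcal/mol: what carries over is which way, not how far. On this step -53.6 kcal/mol less 0.8 kcal/mol gives -54.4 kcal/mol, which is the value computed at ωB97M-V/def2-TZVP to the tenth; the rule aside, 0.8 kcal/mol separates the value at M06-2X/def2-TZVP from the value at ωB97M-V/def2-TZVP.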